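Look at what sits on the reacting atoms in this reaction: `CC(=O)[N-:9][N+:2](C)=[CH2:8].CC(=O)O[CH:6]=[CH2:1]>>CC(=O)O[C@H:6]1[CH2:8][N:2](C)[N:9](C(C)=O)[CH2:1]1`. As drawn, from left to right, this step is a 1,3-dipolar cycloaddition of an azomethine imine to an alkene.

What does the left-hand molecule bring? `[CH2:8]=[N+:2](C)[N-:9]C(C)=O` offers a chain of three reacting atoms: C8, N2 and N9. C8 is a methylene end, with two hydrogens, double-bonded to N2. N2 carries a methyl group and the formal positive charge. N9 is bonded to N2, carries the formal negative charge and bears an acetyl group. And the partner? `[CH2:1]=[CH:6]OC(C)=O` has two reacting atoms, C6 and C1, joined by a double bond. C1 is a methylene end with two hydrogens. C6 has one hydrogen and is bonded directly to the oxygen of an acetate group. The acetyl group on N9 and the acetate group on C6 both stand outside the bonds that change.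

Which bonds change, then? Two bonds form, C8-C6 and N9-C1. The methylene end of the chain joins the carbon that bears the acetate oxygen, and the nitrogen that bears the acetyl group joins the methylene end of the alkene. C8-N2 drops to a single bond, and C6-C1 drops to a single bond. The transition state of this step is endo. What is new in `CC(=O)O[C@H:6]1[CH2:8][N:2](C)[N:9](C(C)=O)[CH2:1]1`? It has a saturated five-membered ring of C6, C8, N2, N9 and C1, with both nitrogens neutral, and C6 in that ring is a stereocentre that keeps the acetate oxygen.

Geometries from B3LYP-D3(BJ)/def2-SVP; on them electronic energies in the gas phase, barriers from the separated molecules. -9.6 kcal/mol: by so much this step's barrier moves from B3LYP/def2-SVP, 15.7 kcal/mol, to B3LYP-D3(BJ)/def2-SVP, 6.1 kcal/mol. Of its class 95 steps are computed alike: for them that move has a median of -9.6 kcal/mol, and eight of ten lie between -10.3 kcal/mol and -8.2 kcal/mol: this step lies inside that span. Add the class's median to a barrier at B3LYP/def2-SVP: in eight of ten or more of these steps the sum lay within 1.4 kcal/mol of the barrier at B3LYP-D3(BJ)/def2-SVP; on a next step of the class allow for as much. For this step the sum is 6.1 kcal/mol and the barrier at B3LYP-D3(BJ)/def2-SVP 6.1 kcal/mol: 0.0 kcal/mol apart, within the allowance.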